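Which bonds change, and how high is the barrier, in `C[N:9](C)C.C[CH:2](C)[CH2:6][F:4]>>C[NH+:9](C)C.C[C:2](C)=[CH2:6].[F-:4]`?

The forecaster could see the structures, the bonds that change, the level and the medium, and it could see no number from the calculation. As drawn, from left to right, this step is an E2 elimination from an alkyl halide with an amine as the base. Partner A is `C[N:9](C)C`, which bears N9, and partner B is `C[CH:2](C)[CH2:6][F:4]`, which bears C2, F4, C6 and H2. In partner A, N9 carries three methyl groups. In partner B, C2 carries H2 and two methyl groups, and it is joined to C6, which carries F4. As drawn, N9-H2 forms, H2-C2 breaks and C6-F4 breaks, while C2-C6 rises to a double bond. The right-hand side holds a protonated amine, an alkene and a fluoride ion.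

The forecaster reasoned that fluoride would be a poor leaving group because the carbon-fluorine bond was short and strong. It expected that side of the step to lag. It reasoned that the two methyl groups on C2 would destabilise negative charge there, so the proton should not run far ahead of the fluoride. The forecaster pictured the proton well transferred toward nitrogen and the carbon-fluorine bond stretched short of breaking. It argued that a neutral amine pulling a proton from an unactivated position would have to pay for a charge-separated pair of ions. It expected a polar aprotic medium to stabilise that pair only partly, and it judged that the step should be uphill with a late transition state.

Now to the calculation, starting with the bond that holds the fluorine. The optimised structures have C6-F4 measuring 1.42 Å at the reactant end of the path and C6-F4 measuring 1.90 Å at the transition state. The forecast of 1.95 Å for C6-F4 came out 0.05 Å too long, which counts as a hit.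

On the nitrogen side, the path ends with N9-H2 measuring 1.04 Å at the product end of the path, and the saddle point has N9-H2 measuring 1.35 Å at the transition state. The forecast of 1.28 Å for N9-H2 came out 0.07 Å too short, which counts as a hit.

The bond that gives up the proton has H2-C2 measuring 1.11 Å at the reactant end of the path and H2-C2 measuring 1.41 Å at the transition state. The transition state is anti: H2 and F4 lie on opposite sides of C2-C6. The computed geometry has an angle H2-C2-C6-F4 of -179° at the transition state, and the transfer of the proton has an angle N9-H2-C2 of 173° at the transition state.

The saddle point has a single imaginary frequency of 1386i cm-1. Of the stretching of the three forming and breaking bonds in the imaginary mode, N9-H2 makes up 49%; of the stretching of the three forming and breaking bonds in the imaginary mode, H2-C2 makes up 50%; of the stretching of the three forming and breaking bonds in the imaginary mode, C6-F4 makes up 1%. Along the path the bonds change in one stage, and along the path H2-C2 and N9-H2 change together.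

For the electronic picture, the charges are IAO charges and the bond orders are of Wiberg's kind, in the IAO basis, at B3LYP-D3(BJ)/ma-def2-SVP (with p functions on hydrogen). The saddle point carries N9-H2 with a bond order of 0.41 at the transition state, H2-C2 with a bond order of 0.41 and C6-F4 with a bond order of 0.35. The bond that becomes the alkene shows C2-C6 with a bond order of 1.39.

How far have the bonds come at the saddle point? N9-H2 has made 50% of its change in bond order; H2-C2 has made 56% of its change in bond order; C6-F4 has made 58% of its change in bond order. By this measure, the forecaster's guess that the carbon-fluorine side would lag does not hold. The three forming and breaking bonds have made 54% of their change in bond order on average. The blind forecast that the transition state would be late does not hold: this is a central transition state.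

The nitrogen of the base carries -0.25 e on N9 at the reactant end of the path, then -0.10 e on N9 at the transition state. The departing fluorine carries -0.38 e on F4 at the reactant end of the path, then -0.72 e on F4 at the transition state.

What remains is the price of reaching the saddle point. The setting, unless another is named: electronic energy, ωB97M-V/def2-TZVP//B3LYP-D3(BJ)/ma-def2-SVP (with p functions on hydrogen), a conductor-like polarizable continuum model of acetonitrile, with a barrier measured from the complex of the two partners; the geometries were optimised in that medium too. Between the frontier orbitals of the partners, the gap from the HOMO of partner B to the LUMO of partner A at B3LYP-D3(BJ)/ma-def2-SVP (with p functions on hydrogen), 9.1 eV, is larger than the gap from the HOMO of partner A to the LUMO of partner B at B3LYP-D3(BJ)/ma-def2-SVP (with p functions on hydrogen), 6.2 eV. As for the cost of deforming each partner, the electronic distortion energy of partner B at B3LYP-D3(BJ)/ma-def2-SVP (with p functions on hydrogen) in a conductor-like polarizable continuum model of acetonitrile, 44.2 kcal/mol, is larger than that of partner A, 0.7 kcal/mol. The 0.7 kcal/mol of electronic energy to distort partner A, the 44.2 kcal/mol of electronic energy to distort partner B and the electronic interaction energy of -18.4 kcal/mol between them add up to the barrier of 26.5 kcal/mol in electronic energy above the separated molecules at B3LYP-D3(BJ)/ma-def2-SVP (with p functions on hydrogen) in a conductor-like polarizable continuum model of acetonitrile. For the whole step the calculation has a reaction energy that comes to 15.2 kcal/mol in electronic energy between the minima at the two ends of the path at ωB97M-V/def2-TZVP//B3LYP-D3(BJ)/ma-def2-SVP (with p functions on hydrogen) in a conductor-like polarizable continuum model of acetonitrile. The climb itself appears as a barrier that comes to 39.8 kcal/mol in electronic energy above the complex of the two partners at ωB97M-V/def2-TZVP//B3LYP-D3(BJ)/ma-def2-SVP (with p functions on hydrogen) in a conductor-like polarizable continuum model of acetonitrile. The blind forecast of 32.0 kcal/mol for the barrier in electronic energy above the complex of the two partners at ωB97M-V/def2-TZVP//B3LYP-D3(BJ)/ma-def2-SVP (with p functions on hydrogen) in a conductor-like polarizable continuum model of acetonitrile came out 7.8 kcal/mol too low.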